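`FC(F)[C:1]#[N+:9][S-:4].N#CC[N:5]=[CH2:8]>>N#CC[N:5]1[C:1](C(F)F)=[N:9][S:4][CH2:8]1`

`FC(F)[C:1]#[N+:9][S-:4].FC(F)(F)[N:5]=[CH2:8]>>FC(F)[C:1]1=[N:9][S:4][CH2:8][N:5]1C(F)(F)F`

One class holds both reactions shown: taken from left to right as drawn, either one is a 1,3-dipolar cycloaddition of a nitrile sulfide to an imine.

The single change between the two reactions lies on N5: the cyanomethyl member carries a cyanomethyl group there, the trifluoromethyl member a trifluoromethyl group. On the left-hand side of each reaction stand two molecules. One is the same nitrile sulfide in both members, with a difluoromethyl group on C1, a triple bond C1-N9, and S4 bound to N9; it bears a positive formal charge on N9 and a negative one on S4. The other is an imine, with a double bond between N5 and the methylene carbon C8. On the right-hand side of each reaction stands one molecule with a five-membered ring. This ring runs from C1 through N9, S4 and C8 to N5, which closes it on C1. Two bonds form, C1-N5 and S4-C8. N5-C8 drops to a single bond, and C1-N9, triple on the left-hand side, is a double bond on the right-hand side. The varied group sits directly on N5, an atom whose bonds change: on the left-hand side on the imine nitrogen, on the right-hand side on the ring nitrogen between C1 and C8. In the cyanomethyl member a methylene carbon links N5 to the cyano group; in the trifluoromethyl member the carbon on N5 bears the three fluorines.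

The four reaction energies are computed at B3LYP-D3(BJ)/def2-SVP for the gas phase; reactants and products keep the structures optimised at B3LYP-D3(BJ)/def2-SVP, where their harmonic frequencies are computed as well; lower means more negative or less positive, and a lower member is named only where the two differ by more than 1.0 kcal/mol; both reaction energies are defined alike: the difference between the separate, relaxed molecules of the two sides, with the left-hand side subtracted; the conditions behind a free energy are an ideal gas at 1 atm for each molecule, and 298.15 K; two molecules end as one in both reactions: translation and rotation are given up for vibration, a loss of entropy that the free energy counts and the electronic energy does not. The cyanomethyl member's reaction energy in electronic energy amounts to -50.4 kcal/mol, the trifluoromethyl member's to -46.8 kcal/mol; the difference comes to 3.6 kcal/mol, and the lower value belongs to the cyanomethyl member. In free energy the cyanomethyl member shows a reaction energy of -32.2 kcal/mol, the trifluoromethyl member one of -28.9 kcal/mol: a difference of 3.3 kcal/mol, and the cyanomethyl member lies lower. The difference, the trifluoromethyl member's reaction energy less the cyanomethyl member's, is what a formal exchange would cost or give: the trifluoromethyl member's reaction forwards together with the cyanomethyl member's backwards. As the kind of energy changes, the cyanomethyl member's reaction energy shifts by +18.2 kcal/mol, the trifluoromethyl member's by +17.9 kcal/mol; with its sign, the difference is +3.6 kcal/mol before and +3.3 kcal/mol after the change, 0.3 kcal/mol apart. For 67 pairs from 56 reactions of the class, the median shift of a reaction energy is 17.4 kcal/mol in size, the median change of a difference 0.6 kcal/mol; eight in ten differences change by 2.0 kcal/mol or less; a lower member is named in electronic energy in 51 pairs; in free energy that member stays lower in 47, gives way in none, and the call is too close in 4; that count includes this pair. For one more pair from the class, the difference in free energy can be put equal to the one in electronic energy, a rule that is off by 2.0 kcal/mol or less eight times out of ten; of the 51 ranked pairs the ranking survives in 47; for a single reaction energy the median shift is 17.4 kcal/mol, two times the difference's 0.6 kcal/mol or more; what is measured is the change of the kind of energy, not the error of the harmonic treatment. In this pair the difference changes by 0.3 kcal/mol, within the rule's 2.0 kcal/mol; and the cyanomethyl member keeps the lower reaction energy from electronic energy to free energy.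

How often such an estimate holds was counted on some computed cases of the class; for further cases it may hold less often.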